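`C[C:6](C)=[C:5]=O.FC(F)(F)C=[C:1]=[O:9]`

Reading the drawing: two methyl groups sit on C6, and C5 next to it is the central carbon of that ketene, with a terminal oxygen; in the other molecule C1 is the central carbon, bonded to O9, and the carbon next to C1 bears one hydrogen and a trifluoromethyl group: `C[C:6](C)=[C:5]=O.FC(F)(F)C=[C:1]=[O:9]>>C[C:6]1(C)[C:5](=O)[O:9]/[C:1]1=C\C(F)(F)F`. As drawn, from left to right, this step is a [2+2] cycloaddition of two ketenes to a 4-alkylidene beta-lactone (the diketene type). On the left stand two separate molecules, the dimethyl ketene and the trifluoromethyl ketene. On the right stands one molecule with a four-membered ring. Two bonds form: C6-C1 joins the carbon with the methyl groups to the central carbon of the trifluoromethyl ketene, and C5-O9 joins the central carbon of the dimethyl ketene to the oxygen of the trifluoromethyl ketene. No drawn bond is gone outright: C6-C5 drops to a single bond, and C1-O9 drops to a single bond. In the product C6 has four carbon neighbours, its two methyl carbons plus C5 and C1. C5 is a carbonyl carbon with its oxygen outside the ring, and O9 bridges C5 and C1. C1 carries a double bond to the ring-external carbon with the trifluoromethyl group. By reaction energy is meant the difference between the separate, relaxed molecules of the two sides; all energies are electronic energies in the gas phase; only the level of the energy changes: the geometries are those of B3LYP-D3(BJ)/def2-SVP. The reaction energy of this step is -30.0 kcal/mol at M06-2X/def2-TZVP, -32.1 kcal/mol at ωB97M-V/def2-TZVP; the shift is -2.1 kcal/mol. For this class (134 counted steps), the shift has a median of -1.9 kcal/mol, eight of ten from -2.5 kcal/mol to -1.3 kcal/mol; among those counted, this step lies inside that span. On a further step of the class, the class's rule gives its reaction energy at ωB97M-V/def2-TZVP as the one at M06-2X/def2-TZVP less 1.9 kcal/mol, with a margin of 0.6 kcal/mol (how far the span above reaches from its median); it is the shift's spread that the margin measures: how near either level comes to the true value is another matter. For this step the rule yields -30.0 kcal/mol less 1.9 kcal/mol, that is -31.9 kcal/mol, where ωB97M-V/def2-TZVP gives -32.1 kcal/mol; 0.2 kcal/mol apart, inside the margin.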